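Which bonds have to be made and broken in `CC(=O)N(C)[C@H:2](C)[CH2:5][O:6][C:4](C)=[O:8]>>C[C:4]([OH:8])=[O:6].CC(=O)N(C)[C:2](C)=[CH2:5]`?

H2-O8 has to form, while H2-C2 and C5-O6 have to break. As drawn, from left to right, this step is an ester pyrolysis (syn elimination of an acid from a carboxylic or carbonic ester).

Look at the reactant, `C[C:4](=[O:8])[O:6][CH2:5][C@@H:2](C)N(C)C(C)=O`, one part at a time. It is an acetate ester. O6 is the ester oxygen that joins the carbonyl carbon C4 to the methylene carbon C5. O8 is the carbonyl oxygen on C4, and C4 also carries a methyl group. C5 bears two hydrogens and is bonded to C2. C2 is the stereocentre of the molecule: it bears H2, a methyl group, C5 and the nitrogen of a tertiary amide. That nitrogen carries a methyl group and an acetyl group as well.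

So H2 stands on the carbon next to the one that holds the ester oxygen, and the carbonyl oxygen O8 is the atom that receives it. Walking along H2, C2, C5, O6, C4 and O8 passes through all the reacting atoms, and at the saddle point they form a ring of six atoms.

Three bonds change their order in the same step. C2-C5 rises to a double bond, O6-C4 rises to a double bond, and C4-O8 drops to a single bond.

Two molecules come out: acetic acid, `C[C:4](=[O:6])[OH:8]`, in which O8 now bears the former H2, and the alkene `[CH2:5]=[C:2](C)N(C)C(C)=O`, in which C2 bears the amide nitrogen and the methyl group, with C5 as a methylene end.

On geometries from B3LYP-D3(BJ)/def2-SVP throughout: electronic energies in the gas phase, with barriers from the reactant at its lowest located minimum. Between B3LYP/def2-SVP and B3LYP-D3(BJ)/def2-SVP this step's barrier moves by +1.8 kcal/mol: from 48.7 kcal/mol to 50.5 kcal/mol. Among the 95 steps of its class computed alike the median move is -0.2 kcal/mol; between -1.1 kcal/mol and +0.7 kcal/mol lie eight of ten: this step lies over the upper end of that span. Between B3LYP/def2-SVP and B3LYP-D3(BJ)/def2-SVP the class's median move is small, -0.2 kcal/mol: on a next step of this class computed alike it is the allowance that counts: 0.9 kcal/mol around the barrier at B3LYP/def2-SVP with the median added, as in eight of ten or more of these steps. This step's own sum, 48.5 kcal/mol, misses its barrier at B3LYP-D3(BJ)/def2-SVP by 2.0 kcal/mol: more than the allowance; without the median added the miss is 1.8 kcal/mol; this step is one of the 95 steps counted.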